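In `O=C[c:5]1nc[cH:6][n:2][n:3]1`, a formyl group is attached to C5, and C5 stands between N3 and the unlabelled ring nitrogen. C6 carries a hydrogen and is bonded to N2, and N2 and N3 are neighbours in the six-membered ring. In `COC(C[C:1]#[CH:9])OC`, C1 and C9 are the two carbons of the triple bond: C9 carries a hydrogen, and C1 carries a methylene group leading to a carbon with two methoxy groups. The whole step as drawn is `O=C[c:5]1nc[cH:6][n:2][n:3]1.COC(C[C:1]#[CH:9])OC>>COC(C[c:1]1[cH:6]cn[c:5](C=O)[cH:9]1)OC.[N:2]#[N:3]`. C5-C9 and C6-C1 form, while C5-N3 and N2-C6 break. N2 and N3 leave as `N#N`, and the other atoms make up the six-membered ring of `COC(C[c:1]1[cH:6]cn[c:5](C=O)[cH:9]1)OC`, with the formyl group on C5 and the methylene group on C1. The step drawn here, read from left to right, is a Diels-Alder reaction of a triazine or pyridazine with an alkyne in which dinitrogen leaves in the same kinetic step. From the saddle point the path followed at this level leads down to the aromatic ring and dinitrogen and passes the bicyclic adduct's geometry without stopping at a minimum.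

How high is the barrier of this step, and how far does the number differ from level to level? The saddle point and the minima on both sides were optimised at B3LYP-D3(BJ)/def2-SVP, and each other level here is a single point on those structures. For the energies, the level is B3LYP-D3(BJ)/def2-SVP in the gas phase, the energies are given in electronic energy and a barrier is counted from the separated molecules, unless something else is named. The calculation yields a barrier of 18.0 kcal/mol above the separated molecules, in electronic energy at B3LYP-D3(BJ)/def2-SVP in the gas phase. The whole step carries a -105.5 kcal/mol reaction energy between the separate, relaxed molecules of the two sides, in electronic energy at B3LYP-D3(BJ)/def2-SVP in the gas phase.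

What does B3LYP/6-31G(d) make of the same saddle point? Its single point returns a barrier of 25.7 kcal/mol above the separated molecules, in electronic energy at B3LYP/6-31G(d)//B3LYP-D3(BJ)/def2-SVP in the gas phase. For the two sides of the reaction, it has a -101.7 kcal/mol reaction energy between the separate, relaxed molecules of the two sides, in electronic energy at B3LYP/6-31G(d)//B3LYP-D3(BJ)/def2-SVP in the gas phase. Set against B3LYP-D3(BJ)/def2-SVP, B3LYP/6-31G(d)//B3LYP-D3(BJ)/def2-SVP raises the barrier, counted from the separated molecules, by 7.7 kcal/mol; both barriers are in electronic energy in the gas phase.

The next question goes to M06-2X/def2-TZVP. On these structures the saddle point stands at a barrier of 22.0 kcal/mol above the separated molecules, in electronic energy at M06-2X/def2-TZVP//B3LYP-D3(BJ)/def2-SVP in the gas phase. The two sides are linked by a -104.5 kcal/mol reaction energy between the separate, relaxed molecules of the two sides, in electronic energy at M06-2X/def2-TZVP//B3LYP-D3(BJ)/def2-SVP in the gas phase. Set against B3LYP-D3(BJ)/def2-SVP, M06-2X/def2-TZVP//B3LYP-D3(BJ)/def2-SVP raises the barrier, counted from the separated molecules, by 4.0 kcal/mol; both barriers are in electronic energy in the gas phase.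

What do the two remaining levels give? The first of them returns a barrier of 21.7 kcal/mol above the separated molecules, in electronic energy at ωB97X-D/def2-SVP//B3LYP-D3(BJ)/def2-SVP in the gas phase. Its figure for the whole step is a -107.3 kcal/mol reaction energy between the separate, relaxed molecules of the two sides, in electronic energy at ωB97X-D/def2-SVP//B3LYP-D3(BJ)/def2-SVP in the gas phase. Set against B3LYP-D3(BJ)/def2-SVP, ωB97X-D/def2-SVP//B3LYP-D3(BJ)/def2-SVP raises the barrier, counted from the separated molecules, by 3.7 kcal/mol; both barriers are in electronic energy in the gas phase. The second returns a barrier of 24.4 kcal/mol above the separated molecules, in electronic energy at ωB97X-D/def2-TZVP//B3LYP-D3(BJ)/def2-SVP in the gas phase. Its figure for the whole step is a -105.6 kcal/mol reaction energy between the separate, relaxed molecules of the two sides, in electronic energy at ωB97X-D/def2-TZVP//B3LYP-D3(BJ)/def2-SVP in the gas phase. Set against B3LYP-D3(BJ)/def2-SVP, ωB97X-D/def2-TZVP//B3LYP-D3(BJ)/def2-SVP raises the barrier, counted from the separated molecules, by 6.4 kcal/mol; both barriers are in electronic energy in the gas phase.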